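The forecaster pictured a concerted four-center elimination on seeing `C[C:2](O)([NH2:3])[C:1](C)(C)C>>[H]/[N:3]=[C:2](/C)O.C[CH:1](C)C`. C2 carries a methyl group, a hydroxyl group, N3 and the tertiary carbon C1, and N3 carries H3. The drawn structures fix what must change: C2-C1 and N3-H3 break, C1-H3 forms, and C2-N3 rises to a double bond. The reacting atoms C1, C2, N3 and H3 form a ring of four atoms at the transition state.

The forecaster reasoned that four-membered cyclic transition states of this type should be poorly aligned for orbital overlap and that this should raise the barrier. The three methyl groups on C1 should stabilize any radical-like or anionic character developing there (the forecaster was mistaken about the anionic case, since alkyl groups ordinarily destabilize a carbanion), and the hydroxyl group on C2 should help the electron shift into the forming carbon-nitrogen double bond. The forecaster argued against this that a strong nitrogen-hydrogen bond must break and that the hydrogen must travel a long way to a tertiary carbon. The forecaster judged the barrier from the balance of these effects. The forecaster expected the stretching of C2-C1 to be the dominant motion at the transition state. N3-H3 should stretch less as the stronger partner, and H3 should sit roughly midway between N3 and C1. The forecaster assumed a reaction close to neutral in energy because the strong new carbon-hydrogen bond and the new pi bond should offset the two broken sigma bonds. The transition state should then sit near the middle of the path.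

The calculation takes up these questions one at a time, beginning with the energy. For the energies, the level is ωB97M-V/def2-TZVP//B3LYP-D3(BJ)/def2-SVP in the gas phase and the energies are given in electronic energy, unless something else is named; a barrier is counted from the minimum at the reactant end of the path. In the calculation, the barrier in electronic energy above the minimum at the reactant end of the path in the gas phase, always with the saddle point and the minima on both sides as optimised at B3LYP-D3(BJ)/def2-SVP, comes to 86.0 kcal/mol at B3LYP-D3(BJ)/def2-SVP, 91.4 kcal/mol at M06-2X/def2-TZVP and 91.9 kcal/mol at ωB97M-V/def2-TZVP. The blind forecast of 62.0 kcal/mol for the barrier in electronic energy above the minimum at the reactant end of the path at ωB97M-V/def2-TZVP//B3LYP-D3(BJ)/def2-SVP in the gas phase lies 29.9 kcal/mol under the calculated value. Beside that climb the calculation places a reaction energy in electronic energy between the minima at the two ends of the path at ωB97M-V/def2-TZVP//B3LYP-D3(BJ)/def2-SVP in the gas phase that comes to 4.4 kcal/mol.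

The geometry comes next. For the nitrogen-hydrogen bond, the optimised structures give an N3-H3 distance of 1.02 Å at the reactant end of the path and an N3-H3 distance of 1.29 Å at the transition state. The forecast of 1.35 Å for N3-H3 is 0.06 Å longer than the calculated value and counts as a hit. The carbon-carbon bond to the tertiary carbon offers a C2-C1 distance of 1.59 Å at the reactant end of the path and a C2-C1 distance of 2.34 Å at the transition state. The forecast of 2.20 Å for C2-C1 is 0.14 Å shorter than the calculated value and counts as a hit. The new carbon-hydrogen contact appears as a C1-H3 distance of 1.56 Å, and the computed path ends with a C1-H3 distance of 1.10 Å at the product end of the path.

Bond orders describe the same structure in another way, and charges are IAO charges and bond orders are Wiberg bond orders in the IAO basis, at B3LYP-D3(BJ)/def2-SVP. The two breaking bonds stand as N3-H3 with a bond order of 0.39 at the transition state and C2-C1 with a bond order of 0.25. The forming bond appears as C1-H3 with a bond order of 0.22, and the carbon-nitrogen link as C2-N3 with a bond order of 1.20. N3-H3 has covered 59% of the way to its product bond order, and C2-C1 has covered 73% of the way to its product bond order. C1-H3 has covered 24% of the way to its product bond order. On average the three forming and breaking bonds stand at 52% of their change in bond order, with a synchronicity of 0.73 at the transition state. The path has a single stage. As to the place of the saddle point along that path, the blind forecast that the transition state would be central holds: the saddle point is central.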